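The question is how high the barrier of this step stands in each kind of energy, and where the step leads. The step as drawn is `c1csc(/[CH:5]=[CH:2]/[CH:6]=[CH2:8])c1.C[C:1]#[C:7]C#N>>C[C:1]1=[C:7](C#N)[CH2:8][CH:6]=[CH:2][C@@H:5]1c1cccs1`. In the diene, C5 carries a thienyl ring and C8 is a methylene end. In the alkyne, C1 carries a methyl group and C7 carries a cyano group. Two bonds form, C8-C7 and C5-C1, and the product holds a six-membered ring. C6-C2 rises to a double bond, C2-C5 drops to a single bond, C8-C6 drops to a single bond and C1-C7 drops from a triple to a double bond. As drawn, from left to right, this step is a Diels-Alder reaction with an alkyne as the dienophile.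

The forecaster reasoned that the cyano group pulls electron density out of the alkyne and lowers its empty pi orbital. It expected the methyl group on C1 to push back slightly. The forecaster thought that alkynes are stiffer than alkenes. The diene would also have to leave its conjugation with the thienyl ring. The forecaster concluded that these costs should lift the barrier above that of a comparable alkene partner. For the energy of the whole step, the forecaster reasoned that exchanging two pi bonds for two sigma bonds should make it strongly downhill. It expected the lost conjugation of the thienyl ring and the partly lost conjugation of the cyano group to stand against this.

For the numbers, the level is ωB97M-V/def2-TZVP//B3LYP-D3(BJ)/def2-SVP in the gas phase, the energies are given in electronic energy and a barrier is counted from the separated molecules, unless something else is named. The calculation gives a 21.6 kcal/mol barrier in electronic energy above the separated molecules at ωB97M-V/def2-TZVP//B3LYP-D3(BJ)/def2-SVP in the gas phase. The blind forecast of 24.0 kcal/mol for the barrier in electronic energy above the separated molecules at ωB97M-V/def2-TZVP//B3LYP-D3(BJ)/def2-SVP in the gas phase proved 2.4 kcal/mol too high.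

Zero-point energy is the first correction, and with it the saddle point stands at a 23.0 kcal/mol barrier in electronic energy with zero-point energy above the separated molecules at ωB97M-V/def2-TZVP//B3LYP-D3(BJ)/def2-SVP in the gas phase. The enthalpy of activation is the heat content of the saddle point over that of the separated molecules, with zero-point energy, thermal motion and the pressure-volume term included. In these terms the step has a 22.3 kcal/mol barrier in enthalpy above the separated molecules at ωB97M-V/def2-TZVP//B3LYP-D3(BJ)/def2-SVP in the gas phase. Going from electronic energy to enthalpy at B3LYP-D3(BJ)/def2-SVP in the gas phase moves the barrier, counted from the separated molecules, by 0.7 kcal/mol: the two values count as about the same.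

Free energy comes next, with a 35.5 kcal/mol barrier in free energy (harmonic, 1 atm) above the separated molecules at ωB97M-V/def2-TZVP//B3LYP-D3(BJ)/def2-SVP in the gas phase. Going from electronic energy to free energy (harmonic, 1 atm) at B3LYP-D3(BJ)/def2-SVP in the gas phase raises the barrier, counted from the separated molecules, by 13.9 kcal/mol. The treatment of low modes then gives a 36.0 kcal/mol barrier in free energy (low modes after Grimme, 1 atm) above the separated molecules at ωB97M-V/def2-TZVP//B3LYP-D3(BJ)/def2-SVP in the gas phase. A change of standard state turns the harmonic figure into a 33.6 kcal/mol barrier in free energy (harmonic, 1 M) above the separated molecules at ωB97M-V/def2-TZVP//B3LYP-D3(BJ)/def2-SVP in the gas phase. The same change with the treated low modes leaves a 34.1 kcal/mol barrier in free energy (low modes after Grimme, 1 M) above the separated molecules at ωB97M-V/def2-TZVP//B3LYP-D3(BJ)/def2-SVP in the gas phase.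

The step ends in the product. The geometry level shows a -51.7 kcal/mol reaction energy in electronic energy between the minima at the two ends of the path at B3LYP-D3(BJ)/def2-SVP in the gas phase. The path also has a -57.4 kcal/mol reaction energy in electronic energy between the minima at the two ends of the path at ωB97M-V/def2-TZVP//B3LYP-D3(BJ)/def2-SVP in the gas phase. The relaxed molecules give a -60.1 kcal/mol reaction energy in electronic energy between the separate, relaxed molecules of the two sides at ωB97M-V/def2-TZVP//B3LYP-D3(BJ)/def2-SVP in the gas phase. The blind forecast of -52.0 kcal/mol for the reaction energy in electronic energy between the separate, relaxed molecules of the two sides at ωB97M-V/def2-TZVP//B3LYP-D3(BJ)/def2-SVP in the gas phase proved 8.1 kcal/mol too high.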